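`C[S@@H+:1][Si-:8](c1cc(F)cc(F)c1)c1cc(F)cc(F)c1`

On the sulfur atom S1 of the left-hand structure sit a methyl group and the hydrogen H1, and on the neighbouring silicon atom Si8 sit two aryl groups, each a phenyl ring with fluorine at both positions meta to silicon: `C[S@@H+:1][Si-:8](c1cc(F)cc(F)c1)c1cc(F)cc(F)c1>>C[S:1][SiH:8](c1cc(F)cc(F)c1)c1cc(F)cc(F)c1`.

The step drawn here, read from left to right, is a shift of a hydrogen from sulfur to silicon in the Lewis adduct of a silylene with a single thiol molecule, the second half of the insertion into the S-H bond, computed in the gas phase.

The reactant is drawn with formal charges on two neighbouring atoms, and the molecule as a whole is neutral. S1 bears the positive charge and has three bonds, to the methyl carbon, to H1 and to Si8. Si8 bears the negative charge and has three bonds, to S1 and to the ring carbon of each aryl group. The labelled reactant marks S1 as a stereocentre. The product carries no formal charge on any atom. In it S1 has two bonds, to the methyl carbon and to Si8, and Si8 has four, to S1, to the former H1 and to the two aryl groups. With two identical aryl groups on it, Si8 is no stereocentre in the product, and S1 is marked as none either. The S1-H1 bond breaks and the Si8-H1 bond forms, as H1 passes from S1 to Si8 within one molecule. The Si8-S1 bond is drawn as a single line on both sides, between charged atoms on the left and between uncharged atoms on the right.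

Every barrier here is an electronic energy at B3LYP-D3(BJ)/def2-SVP; the geometries are those optimised in the gas phase, and a solvent model enters by single-point energies on them; as its zero a barrier has the reactant at its lowest located minimum. This step has a barrier of 14.3 kcal/mol in the gas phase and one of 18.0 kcal/mol in a conductor-like polarizable continuum model of acetonitrile; that makes a shift of +3.7 kcal/mol. With 141 steps of this class counted, the median shift of the barrier is +3.7 kcal/mol; eight of ten lie between +2.8 kcal/mol and +4.6 kcal/mol; this step belongs to those counted and lies within that span. When a further step of the class is taken up, the class's rule gives that step's barrier in the conductor-like model of acetonitrile as the one in the gas phase plus 3.7 kcal/mol; the margin on that is 0.9 kcal/mol (so far does the span reach from its median); that margin is on the change of medium alone. For the step at hand, 14.3 kcal/mol plus 3.7 kcal/mol gives 18.0 kcal/mol, the very value computed in the conductor-like model of acetonitrile, to the tenth; with nothing added the gap would be 3.7 kcal/mol.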